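`O=c1o[cH:6][cH:2][cH:1][cH:8]1.CN(C)C(=O)[C:5](C)=[CH2:9]>>CN(C)C(=O)[C@:5]1(C)[C@H:6]2OC(=O)[C@H:8]([CH:1]=[CH:2]2)[CH2:9]1`

`O=c1o[cH:6][cH:2][cH:1][cH:8]1.C[C:5](c1ccc(F)cc1)=[CH2:9]>>C[C@@:5]1(c2ccc(F)cc2)[C@H:6]2OC(=O)[C@H:8]([CH:1]=[CH:2]2)[CH2:9]1`

The pair shown is made of two reactions of a single class: from left to right as drawn, a Diels-Alder reaction of a 2-pyrone with an alkene each time.

Both the dimethylcarbamoyl member and the 4-fluorophenyl member start from the same pyrone, a six-membered ring of one oxygen and five carbons, one of them a ring carbonyl; C6, C2, C1 and C8 run in a row from the ring oxygen round to the carbonyl carbon. Beside it on the left-hand side stands an alkene with a methylene end, C9, double-bonded to C5, and C5 also carries a methyl group and the group that varies. The right-hand side of each reaction holds one bridged bicyclic lactone. It has two bonds that the left-hand side lacks: C8-C9 forms and C6-C5 forms, closing a six-membered carbon ring of C5, C6, C2, C1, C8 and C9, with the ring oxygen and the carbonyl carbon bridging C6 and C8. C9-C5 drops to a single bond, C8-C1 and C2-C6 each drop to a single bond, and C1-C2 rises to a double bond. The changed group in the dimethylcarbamoyl member is joined to C5 through its carbonyl carbon; in the 4-fluorophenyl member it is joined through a benzene ring carbon, with fluorine at the opposite ring position, further off. On each side the group sits directly on C5: on the left on a carbon of the double bond, on the right on a ring carbon bonded to C6 and C9.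

Either member's reaction energy is a difference between the separate, relaxed molecules of the two sides: right-hand side less left-hand side; a difference of 1.0 kcal/mol or less is too close to call; above that, the lower reaction energy is the more negative or less positive one; the structures of reactants and products were optimised once, in the gas phase, and both media use them; what is compared throughout is the electronic reaction energy at B3LYP-D3(BJ)/def2-SVP.

In the gas phase the dimethylcarbamoyl member shows a reaction energy of -24.2 kcal/mol, the 4-fluorophenyl member one of -20.6 kcal/mol, so that the dimethylcarbamoyl member lies 3.6 kcal/mol lower.

Taken in a conductor-like polarizable continuum model of acetonitrile, the reaction energy is -22.7 kcal/mol in the dimethylcarbamoyl member's case and -20.0 kcal/mol in the 4-fluorophenyl member's; the dimethylcarbamoyl member's reaction energy is the lower of the two, by 2.7 kcal/mol.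

On paper, the 4-fluorophenyl member's reaction forwards and the dimethylcarbamoyl member's backwards add up to an exchange, whose energy is the 4-fluorophenyl member's reaction energy less the dimethylcarbamoyl member's.

The shifts from the gas phase to the conductor-like model of acetonitrile are +1.5 kcal/mol (the dimethylcarbamoyl member) and +0.6 kcal/mol (the 4-fluorophenyl member); the difference reads +3.6 kcal/mol in the gas phase and +2.7 kcal/mol in the conductor-like model of acetonitrile and so changes by 0.9 kcal/mol.

Within the class (178 counted pairs from 125 reactions), this change of medium shifts a reaction energy by 1.0 kcal/mol and the difference within a pair by 0.4 kcal/mol, median sizes; in eight pairs out of ten the difference changes by at most 0.8 kcal/mol; 124 pairs can be ranked in the gas phase, and in the conductor-like model of acetonitrile the ranking is unchanged in 115, reversed in none and lost, as too close, in 9; that count includes this pair.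

For one more pair from the class, take the difference in the conductor-like model of acetonitrile to be its value in the gas phase: within 0.8 kcal/mol of that value eight times out of ten; the lower member stays the lower in 115 of 124 pairs that can be ranked; single reaction energies are shifted at least twice as much, 1.0 kcal/mol against 0.4 kcal/mol in the median; the 0.8 kcal/mol reflects how the differences scatter, not how accurate the continuum model is.

This pair's own difference changes by 0.9 kcal/mol between the two settings, outside the rule's 0.8 kcal/mol; the ranking is the same both times: the dimethylcarbamoyl member lies lower in the gas phase and in the conductor-like model of acetonitrile.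

How often such an estimate holds was counted on some computed cases of the class; for further cases it may hold less often.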